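Which groups sit on the atoms that react? The step as drawn is `C=[C:9]1[O:5][C:2](=O)[C@@:4]1(C)COC(C)=O>>C=[C:9]=[O:5].CC(=O)OC[C:4](C)=[C:2]=O`. The reactant on the left holds a four-membered ring of C9, O5, C2 and C4. C9 carries an exocyclic methylene group through a double bond. C2 is a carbonyl carbon with its own exocyclic oxygen. O5 is the ring oxygen and links C2 to C9. C4 is a quaternary stereocentre: besides its two ring neighbours, C2 and C9, it bears a methyl group and a methylene arm that ends in an acetate ester. Neither C4 nor C9 carries a hydrogen.

As drawn, from left to right, this step is a [2+2] cycloreversion of a 4-alkylidene beta-lactone to two ketenes.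

Which bonds of the ring are lost? Two ring bonds break: C4-C9 breaks, and C2-O5 breaks. These two bonds share no atom; they lie opposite each other in the ring, so the ring opens into two separate molecules, one from each of its remaining bonds.

What is new in those two molecules? C4-C2 rises to a double bond, and O5-C9 rises to a double bond. C9 now bears two double bonds, one to its methylene carbon and one to O5, in the unsubstituted ketene `C=C=O`. C2 likewise bears two double bonds, to its carbonyl oxygen and to C4, in `CC(=O)OC[C:4](C)=[C:2]=O`. There C4 holds the methyl group and the ester arm and is no longer a stereocentre.

On geometries from B3LYP-D3(BJ)/def2-SVP throughout: electronic energies in the gas phase, with barriers from the reactant at its lowest located minimum.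

At B3LYP-D3(BJ)/def2-SVP this step's barrier is 45.6 kcal/mol, at B3LYP-D3(BJ)/def2-TZVP 41.6 kcal/mol: a move by -4.0 kcal/mol.

The 42 steps of its class computed alike show -4.1 kcal/mol in the median for that change, eight of ten between -4.5 kcal/mol and -3.4 kcal/mol: this step lies inside that span.

What to allow for on a next step of this class computed alike: 0.7 kcal/mol around the barrier at B3LYP-D3(BJ)/def2-SVP with the class's median added, as in eight of ten or more of these steps.

For this step the sum is 41.5 kcal/mol and the barrier at B3LYP-D3(BJ)/def2-TZVP 41.6 kcal/mol: 0.1 kcal/mol apart, within the allowance; taken as it is, the barrier at B3LYP-D3(BJ)/def2-SVP misses that at B3LYP-D3(BJ)/def2-TZVP by 4.0 kcal/mol; this step is one of the 42 steps counted.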